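`N#Cc1cccc([C:7](=[O:1])/[CH:8]=[CH:3]\[O:5][SiH3:6])c1`

A: On the left, a silyl group with three hydrogens sits on O5, O5 sits on C3, and C7 carries O1 and the cyanophenyl ring, with C8 between C7 and C3: `N#Cc1cccc([C:7](=[O:1])/[CH:8]=[CH:3]\[O:5][SiH3:6])c1>>N#Cc1cccc(/[C:7]([O:1][SiH3:6])=[CH:8]/[CH:3]=[O:5])c1`

B: And on the right?

A: Si6 stands on O1, and C3 carries O5 as an aldehyde oxygen. O1-Si6 forms and O5-Si6 breaks. C7-C8 rises to a double bond and C3-O5 rises to a double bond, while O1-C7 drops to a single bond and C8-C3 drops to a single bond.

A: The step drawn here, read from left to right, is a 1,5-shift of a silyl group between the two oxygens of a silyl enol ether of a 1,3-dicarbonyl compound.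

B: What would one expect from the structures alone?

A: The forecaster pictured silicon bridging O1 and O5 at once. It reasoned that silicon would tolerate such bridging readily and that the small electrophilic silyl group should form the bridge easily.

B: And the balance between the two sides?

A: The forecaster argued that the ketone of the reactant would be more stable than the aldehyde of the product. It expected the silyl enol ether on C7 to recover part of that loss through conjugation with the ring. It thought the cyano group would narrow the gap. The forecaster concluded that the product would lie above the reactant.

B: How high is the saddle point, then?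

A: The level is ωB97M-V/def2-TZVP//B3LYP-D3(BJ)/def2-SVP in the gas phase and the energies are given in electronic energy, unless something else is named; a barrier is counted from the reactant at its lowest located minimum. The climb comes out as a barrier in electronic energy above the reactant at its lowest located minimum at ωB97M-V/def2-TZVP//B3LYP-D3(BJ)/def2-SVP in the gas phase that comes to 6.1 kcal/mol. The blind forecast of 18.0 kcal/mol for the barrier in electronic energy above the reactant at its lowest located minimum at ωB97M-V/def2-TZVP//B3LYP-D3(BJ)/def2-SVP in the gas phase came out 11.9 kcal/mol too high.

B: Take the kinds of energy in turn. What comes with zero-point energy?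

A: That count gives a barrier in electronic energy with zero-point energy above the reactant at its lowest located minimum at ωB97M-V/def2-TZVP//B3LYP-D3(BJ)/def2-SVP in the gas phase that comes to 5.9 kcal/mol. Going from electronic energy to electronic energy with zero-point energy at B3LYP-D3(BJ)/def2-SVP in the gas phase moves the barrier, counted from the reactant at its lowest located minimum, by 0.2 kcal/mol, which counts as about the same.

B: Enthalpy?

A: Here the calculation has a barrier in enthalpy above the reactant at its lowest located minimum at ωB97M-V/def2-TZVP//B3LYP-D3(BJ)/def2-SVP in the gas phase that comes to 5.4 kcal/mol.

B: And what is the free energy of activation?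

A: It is the enthalpy of activation minus the temperature times the entropy of activation.

B: What does it come to?

A: The harmonic treatment gives a barrier in free energy (harmonic, 1 atm) above the reactant at its lowest located minimum at ωB97M-V/def2-TZVP//B3LYP-D3(BJ)/def2-SVP in the gas phase that comes to 7.7 kcal/mol. Going from electronic energy to free energy (harmonic, 1 atm) at B3LYP-D3(BJ)/def2-SVP in the gas phase raises the barrier, counted from the reactant at its lowest located minimum, by 1.6 kcal/mol. Treating the low modes after Grimme gives a barrier in free energy (low modes after Grimme, 1 atm) above the reactant at its lowest located minimum at ωB97M-V/def2-TZVP//B3LYP-D3(BJ)/def2-SVP in the gas phase that comes to 6.9 kcal/mol.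

B: And the standard state?

A: The harmonic treatment then gives a barrier in free energy (harmonic, 1 M) above the reactant at its lowest located minimum at ωB97M-V/def2-TZVP//B3LYP-D3(BJ)/def2-SVP in the gas phase that comes to 7.7 kcal/mol. The Grimme treatment gives a barrier in free energy (low modes after Grimme, 1 M) above the reactant at its lowest located minimum at ωB97M-V/def2-TZVP//B3LYP-D3(BJ)/def2-SVP in the gas phase that comes to 6.9 kcal/mol.

B: Is there a second starting point for the count?

A: Yes, the end of the path itself: the saddle point has a barrier in electronic energy above the minimum at the reactant end of the path at ωB97M-V/def2-TZVP//B3LYP-D3(BJ)/def2-SVP in the gas phase that comes to 6.1 kcal/mol.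

B: Where does the step lead?

A: The two sides have a 1.4 kcal/mol reaction energy in electronic energy between the separate, relaxed molecules of the two sides at ωB97M-V/def2-TZVP//B3LYP-D3(BJ)/def2-SVP in the gas phase. The path has a 1.4 kcal/mol reaction energy in electronic energy between the minima at the two ends of the path at ωB97M-V/def2-TZVP//B3LYP-D3(BJ)/def2-SVP in the gas phase. The geometry method has a 1.1 kcal/mol reaction energy in electronic energy between the minima at the two ends of the path at B3LYP-D3(BJ)/def2-SVP in the gas phase. The blind forecast of 3.0 kcal/mol for the reaction energy in electronic energy between the separate, relaxed molecules of the two sides at ωB97M-V/def2-TZVP//B3LYP-D3(BJ)/def2-SVP in the gas phase came out 1.6 kcal/mol too high, which counts as a hit.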